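`C=[C:5]1[C:4](=O)[N:9](C)[C:2]1=C`

You have a methyl group on N9, a carbonyl oxygen on C4 and a methylene end on each of C2 and C5 in this step: `C=[C:5]1[C:4](=O)[N:9](C)[C:2]1=C>>C[N:9]=[C:4]=O.C=[C:5]=[C:2]=C`. Its class: steps of two public data sets, computed anew, in which bonds between the same elements form, break and change their order in the same pattern.

What does the reactant look like? It is one molecule with one ring of four atoms: C5 is bonded to C4, C4 to N9, N9 to C2, and C2 back to C5. Each ring atom bears one group outside the ring, and none bears a hydrogen. C4 is the carbonyl carbon, and its neighbour N9 makes this an amide link inside the ring. N9 has three bonds: to C4, to C2 and to its methyl group. C2 and C5 are neighbours, and each holds its methylene end by a double bond. Read along the outside of the ring and you see a chain of four carbons with a double bond at each end. Every atom is drawn without a formal charge, on both sides of the arrow.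

Which bonds change? C4-C5 breaks, and N9-C2 breaks. These two stand opposite each other in the ring and share no atom. What about the other two ring bonds? C2-C5 rises to a double bond, and N9-C4 rises to a double bond. No hydrogen changes place.

What comes out? You get two open molecules and no ring. One is methyl isocyanate, `C[N:9]=[C:4]=O`, where C4 now bears double bonds to both N9 and its oxygen. The other is butatriene, `C=[C:5]=[C:2]=C`, a chain of three double bonds with C2 and C5 at its centre.

Geometries from B3LYP-D3(BJ)/def2-SVP; on them electronic energies in the gas phase, barriers from the minimum at the reactant end of the path. Between M06-2X/def2-TZVP and ωB97M-V/def2-TZVP this step's barrier moves by +1.5 kcal/mol: from 76.0 kcal/mol to 77.5 kcal/mol. The class's own record, 85 steps computed alike: a median move of +0.6 kcal/mol, eight of ten from -0.3 kcal/mol to +1.7 kcal/mol: this step lies inside that span. For a next step of this class computed alike: add the class's median to the barrier at M06-2X/def2-TZVP and allow for 1.1 kcal/mol: in eight of ten or more of these steps the sum lay that near the barrier at ωB97M-V/def2-TZVP. On this step itself 76.0 kcal/mol with the median added gives 76.6 kcal/mol, 0.9 kcal/mol from the 77.5 kcal/mol at ωB97M-V/def2-TZVP: within that allowance; with nothing added the two barriers lie 1.5 kcal/mol apart; this step is one of the 85 steps counted.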